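In `FC(F)[C:1]#[N+:2][S-:8].C1C[C:5](=[O:6])CCO1>>FC(F)[C:1]1=[N:2][S:8][C:5]2(CCOCC2)[O:6]1`, the bonds to be made are C1-O6 and S8-C5, and no bond is broken outright. The step drawn here, read from left to right, is a 1,3-dipolar cycloaddition of a nitrile sulfide to a carbonyl group. On the left stands the nitrile sulfide: C1 carries a difluoromethyl group and is triple-bonded to N2, which has a formal positive charge, and S8, at the end of the chain, has a formal negative charge. Its partner is a ketone in a saturated six-membered ring: C5 carries O6 as its carbonyl oxygen and a methylene group on each side, and the ring oxygen stands opposite C5. C1-N2 drops to a double bond, and O6-C5 drops to a single bond. The product has no formal charges on N2 and S8. A five-membered ring of C1, N2, S8, C5 and O6 closes. C5 becomes a spiro centre, shared by this ring and the six-membered ring, and carries S8, O6 and two methylene groups. Every barrier here is an electronic energy at B3LYP-D3(BJ)/def2-SVP; each barrier stands above the separated molecules; no structure was relaxed in a solvent model: each such model acts on the gas-phase geometries as they are. This step's barrier stands at 3.5 kcal/mol in the gas phase and at 8.2 kcal/mol in a conductor-like polarizable continuum model of acetonitrile: a change of +4.7 kcal/mol. With 49 steps of this class counted, eight of ten shifts lie from +2.1 kcal/mol to +5.4 kcal/mol, around a median of +3.8 kcal/mol; this step, itself counted, lies within that span. For a further step that belongs to this class, the class's rule gives that step's barrier in the conductor-like model of acetonitrile as the one in the gas phase plus 3.8 kcal/mol; the margin that goes with the estimate is 1.7 kcal/mol (so far does the span reach from its median); the margin is as wide as the shift scatters in the class and says nothing of a model's accuracy. Taking this step as the case, 3.5 kcal/mol plus 3.8 kcal/mol is 7.3 kcal/mol, beside 8.2 kcal/mol computed in the conductor-like model of acetonitrile; the two lie 0.9 kcal/mol apart, inside the margin; with nothing added the gap would be 4.7 kcal/mol.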